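Notes to self, starting with the bonds that change, read straight off the drawing.

`[H]/N=C(\C)[C:5]12O[CH:2]1[CH:9]=[CH:6]2>>[H]/N=C(\C)[c:5]1o[cH:2][cH:9][cH:6]1`

The reactant is a bicycle. C5, C2 and the oxygen make a three-membered ring; C5, C2, C9 and C6 make a four-membered ring; the two rings share the bond C5-C2. The four-membered ring holds one double bond, drawn between C9 and C6. C5 carries no hydrogen: its fourth neighbour is the carbon of the imine group, which also bears a methyl group. In the product the shared bond is gone and what remains is one five-membered ring running oxygen, C2, C9, C6, C5. So C5-C2 breaks. C5-C6 rises to a double bond, C6-C9 drops to a single bond, and C2-C9 rises to a double bond. Both carbon-oxygen bonds stay in place on both sides of the arrow, and the imine side chain is drawn the same throughout.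

How far has each of these four bonds come at the saddle point?

Reactant end of the path, transition state, product end: in that order, the Wiberg orders (IAO basis, at B3LYP-D3(BJ)/def2-SVP) of the bonds that change: C5-C2 0.93, 0.32, 0.11; C5-C6 0.96, 1.12, 1.54; C6-C9 1.93, 1.64, 1.28; C2-C9 0.98, 1.01, 1.61.

Now the atoms. Three of the four labelled carbons deserve a closer look, so I place them in the drawing. C2 is the ring carbon with one hydrogen that sits between the oxygen and C9; it is one end of the bond that breaks. C5 is the other end of that bond, bonded to the oxygen, to C6 and to the imine carbon. C9 is the alkene carbon next to C2, and it also bears one hydrogen. What charge does each of them carry at the two ends of the path and at the top?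

The IAO charges on the labelled atoms, at B3LYP-D3(BJ)/def2-SVP, in e, each at the reactant end of the path, at the transition state and at the product end: C5 0.17, -0.02, 0.14; C6 -0.15, -0.06, -0.20; C9 -0.14, -0.32, -0.21; C2 0.07, 0.34, 0.03.

Which atoms pass through an extreme at the transition state? C2 is more positive at the transition state than at either end of the path: by 0.27 e than at the reactant end, by 0.31 e than at the product end; C5 is more negative at the transition state than at either end of the path: by 0.19 e than at the reactant end, by 0.16 e than at the product end; C9 is more negative at the transition state than at either end of the path: by 0.18 e than at the reactant end, by 0.11 e than at the product end.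

C2 and C5 are the two former partners of the shared bond, and C9 is the direct neighbour of C2 in the carbon chain. And the four labelled carbons as a set? On that point, taken together, the labelled atoms bear more charge, whatever its sign, at the transition state than at either end of the path.

How high is the climb for opening the bicycle? For this single step the calculation gives a barrier of 39.6 kcal/mol in electronic energy above the minimum at the reactant end of the path at ωB97M-V/def2-TZVP//B3LYP-D3(BJ)/def2-SVP in the gas phase.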